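`O=c1o[cH:1][c:3](C(F)(F)F)[cH:5][cH:2]1.CS[C:4]#[C:8]C>>CS[C:4]1=[C:8](C)[C@H:1]2OC(=O)[C@@H:2]1[CH:5]=[C:3]2C(F)(F)F`

`O=c1o[cH:1][c:3](C(F)(F)F)[cH:5][cH:2]1.C[C:8]#[C:4]Br>>C[C:8]1=[C:4](Br)[C@@H:2]2C(=O)O[C@H:1]1[C:3](C(F)(F)F)=[CH:5]2`

The pair shown is made of two reactions of a single class: from left to right as drawn, a Diels-Alder reaction of a 2-pyrone with an alkyne each time.

Both reactions start from the same pyrone on the left-hand side, a six-membered ring with a trifluoromethyl group on C3, and both alkynes carry a methyl group on C8. The partners differ at the other alkyne carbon: the methylthio member has a methylthio group on C4, bonded through its sulfur, and the bromo member has a bromine atom on C4. Each right-hand side is a single molecule built from the pyrone and the alkyne. Two new carbon-carbon bonds appear in each reaction: C2-C4 forms and C1-C8 forms. No two atoms bonded on the left-hand side are unbonded on the right-hand side. C4-C8 drops from a triple bond to a double bond. In the old ring, C3-C1 drops to a single bond, C2-C5 drops to a single bond, and C5-C3 rises to a double bond. The product has a new six-membered ring made entirely of carbon atoms, and the ring oxygen and the carbonyl carbon form a two-atom bridge across it. The group that is changed sits directly on C4, an atom whose bonds change. On the left-hand side, C4 is an end of the triple bond. On the right-hand side, C4 is bonded to C2 and C8, and the group sits one atom away from each of these and two atoms away from C1.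

The structures of reactants and products were optimised once, in the gas phase, and both media use them; one definition serves both members: right-hand side less left-hand side, taken between the separate, relaxed molecules of the two sides; the reaction energies compared are electronic ones, from the single level B3LYP-D3(BJ)/def2-SVP; two reaction energies within 1.0 kcal/mol of each other are too close to call; otherwise the more negative one is named as the lower.

Taken in the gas phase, the reaction energy is -39.2 kcal/mol in the methylthio member's case and -43.2 kcal/mol in the bromo member's: the bromo member is lower in reaction energy by 4.0 kcal/mol.

The reaction energies in a conductor-like polarizable continuum model of toluene are -38.5 kcal/mol (the methylthio member) and -42.6 kcal/mol (the bromo member): a difference of 4.1 kcal/mol, and the bromo member lies lower.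

Subtracting the methylthio member's reaction energy from the bromo member's gives the energy of a formal exchange: the bromo member's reaction forwards, the methylthio member's backwards.

The shifts from the gas phase to the conductor-like model of toluene are +0.7 kcal/mol (the methylthio member) and +0.6 kcal/mol (the bromo member); that takes the difference from -4.0 kcal/mol to -4.1 kcal/mol: a change of 0.1 kcal/mol.

The count for this class covers 533 pairs built from 315 reactions: the median shift of a reaction energy is 1.1 kcal/mol in size, the median change of a difference 0.3 kcal/mol; eight in ten differences change by 0.5 kcal/mol or less; for the 414 pairs that can be ranked in the gas phase, the ranking in the conductor-like model of toluene is the same in 395, reversed in none and too close to call in 19; that count includes this pair.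

For one more pair from the class, take the difference in the conductor-like model of toluene to be its value in the gas phase: within 0.5 kcal/mol of that value eight times out of ten; of the 414 ranked pairs the ranking survives in 395; the 0.3 kcal/mol of a difference compares with 1.1 kcal/mol for a reaction energy on its own: at least double; agreement between the two settings is counted; the accuracy of the continuum model is a separate matter.

For this pair the rule is off by 0.1 kcal/mol, a miss within the 0.5 kcal/mol that covers eight pairs in ten; the ranking is the same both times: the bromo member lies lower in the gas phase and in the conductor-like model of toluene.

How often such an estimate holds was counted on some computed cases of the class; for further cases it may hold less often.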